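`c1ccc([C:4](=[O:2])[N-:9][N+:8]#[C:6]c2cccnc2)cc1`

Which bonds have to be made and broken between C6, O2, C4 and N9 in this step? Take the drawing in front of you: `c1ccc([C:4](=[O:2])[N-:9][N+:8]#[C:6]c2cccnc2)cc1>>c1ccc(-[c:4]2[o:2][c:6](-c3cccnc3)[n:8][n:9]2)cc1`. The step drawn here, read from left to right, is a ring closure of an N-acyl nitrile imine to a 1,3,4-oxadiazole.

Now read the left side with me. You have an open chain of atoms that starts at a phenyl ring. That ring is bonded to C4, and C4 carries a double bond to O2, so you are looking at a carbonyl group. C4 is also bonded to N9, which carries the formal negative charge. N9 is bonded to N8, which carries the formal positive charge, and N8 is joined to C6 by a triple bond. What stands on C6? A pyridine ring, attached through a carbon that has one carbon between it and the ring nitrogen. The two formal charges cancel, so the reactant is neutral overall.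

Where does the new bond go? C6-O2 forms, and it joins the two ends of the chain, the carbonyl oxygen and the carbon that bears the pyridine ring. That is the one bond that forms, and the drawing shows none that breaks outright. What becomes of the others? C4-O2 drops to a single bond, and N9-C4 rises to a double bond. C6-N8, a triple bond on the left, is a double bond once you write the product's ring with alternating bonds. What you get is a five-membered ring of O2, C4, N9, N8 and C6 with no formal charges, in which O2 bridges C4 and C6, C4 bears the phenyl ring and C6 bears the pyridine ring.

On geometries from B3LYP-D3(BJ)/def2-SVP throughout: electronic energies in the gas phase, with barriers from the reactant at its lowest located minimum. Between B3LYP-D3(BJ)/def2-SVP and B3LYP-D3(BJ)/def2-TZVP this step's barrier moves by 0.0 kcal/mol: from 6.1 kcal/mol to 6.1 kcal/mol. Its class, 97 steps computed alike, has a median of -0.2 kcal/mol for that change, with eight of ten from -0.9 kcal/mol to -0.1 kcal/mol: this step lies over the upper end of that span. A small median move, -0.2 kcal/mol: what counts on a next step of this class computed alike is the allowance, 0.7 kcal/mol around the barrier at B3LYP-D3(BJ)/def2-SVP with the median added: it held in eight of ten or more of these steps. This step's own sum, 5.9 kcal/mol, misses its barrier at B3LYP-D3(BJ)/def2-TZVP by 0.2 kcal/mol: within the allowance; that allowance is the span's longer side: a step can lie beyond the nearer end of the span and within the allowance; with nothing added the two barriers lie 0.0 kcal/mol apart; this step is itself among the 97 steps counted.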